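The moving part in all three molecules is one single bond between two aromatic rings, and the question concerns the turn about that bond. Each shows the passage of two linked aromatic rings through a common plane. The four ring atoms beside that bond are the ones to read first. The energies and coordinates were produced by OrbMol v2 (a neural network potential).

Case A, `[O-][N+:7](=O)[c:8]1[c:2]([cH:3]ccc1)-[c:4]1[cH:5]n([C@@H]2O[C@H](CO)[C@H]([C@H]2O)O)c2[c:1]1c([CH3:6])ncn2`, joins C2 of a benzene ring to C4 of a five-membered ring, which shares an edge with a six-membered ring holding two nitrogen atoms and a methyl group. The ring nitrogen of the five-membered ring carries a five-membered sugar ring with one ring oxygen, two hydroxyl groups and a hydroxymethyl arm. Around C4-C2 of case A, C8 bears a nitro group, C3 bears a hydrogen, C1 belongs to a fused ring and C5 bears a hydrogen. Going through the plane brings C1 of case A past C3 and C5 past C8. Before the turn the twist about C4-C2 of case A is about 90°, at the transition state 4°, after the turn about 85°. C8-N7 of case A turns as well on the way. H6 belongs to the methyl group on the six-membered ring. At the transition state, where C1 of case A meets C3, H6···H3 is down to 1.94 Å.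

Case B, `c1cc(ncc1CNCCO)C(=O)Nc1[c:15](C#N)[c:12](-[c:16]2[cH:10]ccc3n(c[n:11][c:14]32)C)[cH:13]cc1`, joins C16 of a fused system, a benzene ring sharing an edge with a five-membered ring that holds two nitrogen atoms, to C12 of a second benzene ring. One nitrogen of the five-membered ring bears a methyl group. An amide nitrogen on the second benzene ring leads through a carbonyl group to a pyridine ring, and that ring carries a chain of a methylene group, an amine nitrogen and a hydroxyethyl end. Next to the axis of case B, C15 bears a cyano group, C13 bears a hydrogen, C14 belongs to a fused ring and C10 bears a hydrogen. In the flat form of case B C14 lines up with C13, and C10 with C15. At the saddle point the twist about C16-C12 of case B comes to 0°; it is about 50° before the turn and about 50° after the turn. N11 is bonded to C14, and H13 to C13. At the saddle point, where C14 of case B meets C13, N11···H13 is down to 2.04 Å.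

Case C, `c1cc2cc[cH:20][c:24]([c:23]2cc1)-[c:22]1[cH:19]c(cc[c:18]1[C:21]#N)N(C)Cc1cncn1C`, joins C22 of a benzene ring to C24 of a naphthalene unit, two six-membered rings sharing an edge. An amine nitrogen on the benzene ring bears a methyl group and a methylene link to a methyl-substituted imidazole ring. Next to the axis of case C, C18 bears a cyano group, C19 bears a hydrogen, C23 belongs to a fused ring and C20 bears a hydrogen. In the flat form of case C C18 lines up with C20, and C19 with C23. The twist of one ring against the other of case C goes from about 60° before the turn to 10° at the saddle and to about 65° after the turn. C21 is the carbon of the triple bond, and H20 belongs to C20. Where C18 of case C passes C20, the nearest approach is C21···H20 at 2.09 Å. The potential imitates ωB97M-V in def2-TZVPD.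

How do the three barriers rank, from the lowest to the highest?

Numbers mean gas-phase electronic energy, measured from the first minimum. The energy profiles give a climb of 11.9 kcal/mol to the saddle point for case A and a 6.0 kcal/mol barrier for case B. The third profile passes through a saddle point 18.5 kcal/mol above the start for case C. One starting conformer of each molecule was followed. Start and end are drawn alike in all three, and the turn carries one minimum into another. End minus start of case A comes to 0.4 kcal/mol, and the two count as level. From the lowest barrier to the highest the order is case B, case A, case C. End minus start of case B is 0.0 kcal/mol, too little to call one the lower. These molecules differ in more than the groups next to the axis. The end of case C lies at 0.1 kcal/mol against the start, which counts as level. Each molecule has a single located saddle point here, and others may exist.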